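`[CH:7]#[N+:9][NH-:6].CS(=O)(=O)[C:5](C)=[CH2:2]`

Two bonds have to be made: C7-C5 forms, and N6-C2 forms. No bond of either partner is broken outright. The first partner, `[CH:7]#[N+:9][NH-:6]`, is a chain of three heavy atoms, with the carbon C7 at one end, the positively charged N9 in the middle and the negatively charged N6 at the other end. The second partner, `CS(=O)(=O)[C:5](C)=[CH2:2]`, is an alkene whose carbon C5 carries a methyl group and a methylsulfonyl group, while C2 is an unsubstituted methylene end. In the product, `CS(=O)(=O)[C@@:5]1(C)[CH:7]=[N:9][NH:6][CH2:2]1`, the five reacting atoms make up a ring. As drawn, C7-N9 drops to a double bond, and C5-C2 drops to a single bond. C5 becomes a stereocentre with four different neighbours: the sulfur atom, the methyl carbon, C7 and C2.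

The drawn structures leave several things open. How high is the barrier? Where on the path does the transition state lie? How far has each of the two new bonds come there, and is one of them further along than the other? Does the path pause anywhere between reactants and product?

Answering these questions needs two conventions. For the energies, unless something else is named, an energy here is an electronic energy at B3LYP-D3(BJ)/def2-SVP in the gas phase, and a barrier is counted from the complex of the two partners. For the electronic structure, the bond orders are of Wiberg's kind, in the IAO basis and the charges are IAO charges.

As for the shape of the profile, the path runs in one stage. At the saddle point the reacting atoms form a ring of five atoms, and the things to look at there are the two gaps that are closing, one between the carbon end of the three-atom chain and the substituted alkene carbon, the other between the nitrogen end and the methylene carbon. In the calculation, 37% into the stretch of the path in which the bonds change, the electronic energy at B3LYP-D3(BJ)/def2-SVP in the gas phase stands at 9.4 kcal/mol above the complex of the two partners; C7-C5 is 2.35 Å long (bond order 0.24), N6-C2 is 2.29 Å long (0.28). On the question of which contact has come further, at the transition state, N6-C2 and C7-C5 are about equally far along. On the question of position, judged by how far the bond changes have come, the transition state is early. The energy of this point is the climb of the reaction, which the geometry's own method renders as a barrier in electronic energy above the complex of the two partners at B3LYP-D3(BJ)/def2-SVP in the gas phase that comes to 9.4 kcal/mol. A single-point energy on the same geometries yields a barrier in electronic energy above the complex of the two partners at ωB97M-V/def2-TZVP//B3LYP-D3(BJ)/def2-SVP in the gas phase that comes to 10.1 kcal/mol.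

Beyond the saddle point the same two distances remain the quantities to watch, now with the question of where each bond passes the middle of its change. For the carbon-carbon contact, C7-C5 reaches half of its change at 56% of the stretch of the path in which the bonds change; for the nitrogen-carbon contact, N6-C2 reaches half of its change at 54% of that stretch. The next place to inspect lies past both of these marks, where the ring is taking on the lengths of ordinary single bonds and the energy is to be read against the starting complex: 77% into the stretch of the path in which the bonds change, the electronic energy at B3LYP-D3(BJ)/def2-SVP in the gas phase stands at 15.8 kcal/mol below the complex of the two partners; C7-C5 is 1.85 Å long (bond order 0.77), N6-C2 is 1.85 Å long (0.78).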